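Question: how does the ring of `C[N:9]1[NH:6][C:4](C)(N)[CH2:1][O:3]1` come apart into `[CH2-]/[O+]=N/C` and `CC([NH-])=[NH2+]`, and where along the path does the energy reach its top?

Two bonds have to be broken: C4-C1 breaks and N9-N6 breaks. No new bond is made between the labelled atoms. To see what this means, read the labelled reactant `C[N:9]1[O:3][CH2:1][C:4](C)(N)[NH:6]1`. Its ring has five members: N9, O3, C1, C4 and N6. N9 carries a methyl group. C4 carries a methyl group and an amino group. N6 carries a hydrogen, and C1 is a methylene carbon.

The two bonds that break lie on opposite sides of the ring, so the ring divides into a piece of three ring atoms and a piece of two. The first piece keeps N9, O3 and C1 in a chain and is drawn as `C/[N:9]=[O+:3]/[CH2-:1]`, with a positive formal charge on O3 and a negative one on C1. The second piece keeps C4 and N6 with the substituents of C4 and is drawn as `C[C:4](=[NH2+])[NH-:6]`, with a negative formal charge on N6 and a positive one on the former amino nitrogen. Both fragments are neutral overall.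

Three things are open. How long are the two breaking bonds at given points of the path, and what is left of them there? Where does the transition state lie? How high is the barrier?

Two conventions are needed to follow the path. For the energies, what follows is electronic energy at B3LYP-D3(BJ)/def2-SVP in the gas phase wherever nothing else is named, with each barrier counted from the minimum at the reactant end of the path. For the bonds, the bond orders are of Wiberg's kind, in the IAO basis.

Start on the reactant side of the top and look at the two ring bonds that are to be cut. In the calculation, at 24% of the stretch of the path in which the bonds change the electronic energy at B3LYP-D3(BJ)/def2-SVP in the gas phase is 32.1 kcal/mol above the minimum at the reactant end of the path, with C4-C1 at 1.71 Å (bond order 0.84), N9-N6 at 1.89 Å (0.78).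

Does the ring open in one go, or is there a resting place on the way? According to the computed path, the path has a single stage.

Where is the top? On this path the transition state lies at 60% of the stretch of the path in which the bonds change. Measured on the bonds themselves, judged by how far the bond changes have come, the transition state is late.

How high is it? The path's own answer is a barrier in electronic energy above the minimum at the reactant end of the path at B3LYP-D3(BJ)/def2-SVP in the gas phase that comes to 52.8 kcal/mol. A second energy evaluation on the same geometries yields a barrier in electronic energy above the minimum at the reactant end of the path at ωB97M-V/def2-TZVP//B3LYP-D3(BJ)/def2-SVP in the gas phase that comes to 63.7 kcal/mol.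

Now pass over the top to the product side and look at the same two distances again, between C4 and C1 and between N9 and N6. There, at 74% of the stretch of the path in which the bonds change the electronic energy at B3LYP-D3(BJ)/def2-SVP in the gas phase is 50.8 kcal/mol above the minimum at the reactant end of the path, with C4-C1 at 2.41 Å (bond order 0.17), N9-N6 at 2.34 Å (0.17).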